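When this diene meets this aldehyde, how high is the barrier on the exo path and how high on the endo path?

Start with what the drawing tells you, before any energy. The diene is `CO[C:3](=[CH2:4])[C:1](OC)=[CH2:2]`. Its four carbons run C2, C1, C3, C4. C1 and C3 are the internal carbons, and each carries a methoxy group. C2 and C4 are the two ends, and each is a methylene end with only hydrogens on it. Each methoxy group therefore sits right next to one of the ends. The aldehyde is `FC[CH:9]=[O:7]`. Its carbonyl carbon C9 carries one hydrogen and a fluoromethyl group, and O7 is the carbonyl oxygen. The fluorine stands one carbon away from C9.

Now join the two partners as the reaction is drawn: `CO[C:3](=[CH2:4])[C:1](OC)=[CH2:2].FC[CH:9]=[O:7]>>CO[C:3]1=[C:1](OC)[CH2:2][O:7][C@@H:9](CF)[CH2:4]1`. Two bonds form, C4-C9 and C2-O7. The rest can be read from the drawing: C9-O7 drops to a single bond, C4-C3 drops to a single bond, C1-C2 drops to a single bond, and C3-C1 rises to a double bond. The product `CO[C:1]1=[C:3](OC)[CH2:4][C@H:9](CF)[O:7][CH2:2]1` is a ring of six atoms: C3, C1, C2, O7, C9 and C4. Both methoxy groups stay on the new double bond, and the fluoromethyl group stays on C9.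

Here is the fork. Both paths make these very bonds and reach this very product. What tells them apart is a name: one is the exo path, the other the endo path.

What would one expect from the structures alone? The forecaster reasoned that a saturated fluoromethyl group would give no orbital reason for the endo arrangement. The forecaster expected that the endo arrangement would bring the fluorine lone pairs toward the methoxy oxygen lone pairs and the diene pi cloud, and that this contact would be mildly repulsive. The exo arrangement should send the group off into empty space, with only the small aldehyde hydrogen over the diene. The forecaster judged that any compensation in the endo geometry would stay modest for so small a group. The forecaster argued that the contrast would be mild since the diene ends carried no substituents. The forecaster expected that the exo path would have the lower barrier, and that the gap between the two would be slight.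

The level is ωB97M-V/def2-TZVP//B3LYP-D3(BJ)/def2-SVP in the gas phase, the energies are given in electronic energy and a barrier is counted from the separated molecules, unless something else is named. As to the two barriers, the blind forecast that the exo path would have the lower barrier does not hold: the barrier in electronic energy above the separated molecules at ωB97M-V/def2-TZVP//B3LYP-D3(BJ)/def2-SVP in the gas phase on the endo path, 24.1 kcal/mol, is lower than that on the exo path, 26.2 kcal/mol. The blind forecast of 1.3 kcal/mol for the gap by which the exo path would lie below the other, both barriers taken in electronic energy above the separated molecules at ωB97M-V/def2-TZVP//B3LYP-D3(BJ)/def2-SVP in the gas phase, came out 3.4 kcal/mol too large.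

In the calculation, the barrier in electronic energy above the separated molecules at ωB97M-V/def2-TZVP//B3LYP-D3(BJ)/def2-SVP in the gas phase of the endo path lies 2.1 kcal/mol below that of the exo path. The endo path is favoured over the exo path, of the paths computed. Both paths end in one and the same product. For the overall change, the reaction energy in electronic energy between the separate, relaxed molecules of the two sides at ωB97M-V/def2-TZVP//B3LYP-D3(BJ)/def2-SVP in the gas phase on the exo path, -21.8 kcal/mol, and that on the endo path, -21.8 kcal/mol, are about the same.

Now let us walk up to the transition states themselves. In each of them the reacting atoms form a ring of six atoms, exo on one path and endo on the other. To say how far a bond has come, we need two terms: by bond order is meant the Wiberg bond order in the IAO basis, by charge the IAO charge, at B3LYP-D3(BJ)/def2-SVP. Where do the two saddle points stand along their paths? The transition state is central in both paths.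

Take the exo path next: at the exo transition state, C4-C9 is further along than C2-O7. Turn then to the endo path, where C4-C9 is further along than C2-O7 at the endo transition state.

What about the progress of each new bond and the charges on the reacting atoms, set side by side? The two paths are about the same in the share of its change in bond order that C4-C9 has made, the share of its change in bond order that C2-O7 has made, the charge on C4, the charge on C2, the charge on C9 and the charge on O7, all at the transition state.

Last, for the method that made the geometries, the barrier in electronic energy above the separated molecules at B3LYP-D3(BJ)/def2-SVP in the gas phase on the endo path, 16.8 kcal/mol, is lower than that on the exo path, 20.0 kcal/mol.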